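`CC[C:7]([C+](Cl)[CH:9]=[CH2:5])=[CH2:1]`

The bonds C5-C1, C5-C9 and C7-C1 are the ones at issue in `CC[C:7]([C+](Cl)[CH:9]=[CH2:5])=[CH2:1]>>CC[C:7]1=C(Cl)[CH+:9][CH2:5][CH2:1]1`.

As drawn, from left to right, this step is a 4 pi electrocyclic ring closure of a pentadienyl cation.

The reactant is an open chain of five carbons. It runs from the methylene end C1 through C7 and the chlorine-bearing carbon to C9, and on to the methylene end C5. Two double bonds stand in this chain, one between C1 and C7 and one between C9 and C5. The chlorine-bearing carbon lies between them, singly bonded to C7 and to C9, and it carries the formal positive charge as drawn.

The one bond that has to be made is C5-C1, a new bond between the two methylene ends of the chain. C1 and C5 are thus joined, so a five-membered ring closes, and its members are C1, C7, the chlorine-bearing carbon, C9 and C5. C5-C9 drops to a single bond. C7-C1 drops to a single bond as well. No bond of the reactant is lost altogether: each of the two changes is a double bond becoming a single one. In the product, a double bond is drawn between C7 and the chlorine-bearing carbon, and the formal positive charge is drawn on C9, which is bonded to that same carbon.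

Two groups stand on this frame. An ethyl group sits on C7, directly next to the reacting atom C1, and it stays on C7 in the ring of the product. A chlorine atom sits on the carbon that links C7 and C9, and it stays there, so that in the product it stands on a carbon of the ring double bond. The reacting atoms themselves bear no substituent: C1 and C5 each carry two hydrogens, in the reactant and in the product alike. C9, the neighbour of C5, bears one hydrogen and no other group. The two ends of the chain therefore differ in what stands next to them: an ethyl-bearing carbon beside C1, and a carbon with one hydrogen beside C5.

Counted from the minimum at the reactant end of the path, the energies are electronic, at B3LYP-D3(BJ)/def2-SVP in the gas phase; how far a bond has come is measured by the share made of its change in Wiberg bond order from end to end of the path. 7.1 kcal/mol is the barrier, -24.9 kcal/mol the reaction energy. At the saddle point C5-C1 measures 2.28 Å (bond order 0.35). At the saddle point the forming bond has come 30% of its way; its class, 180 steps computed alike, has a median of 29%, with eight of ten from 21% to 43%: this step lies inside that span. These steps split at their median reaction energy, -21.1 kcal/mol: the more downhill half has its saddle points at a median of 25%, the other half at 38%: in this class the bonds have come less far at the saddle points of the more downhill steps; this step is of the more downhill half. Three classes, computed alike and ordered by their median reaction energies, each with that median and, behind it, the median of how far the bonds have come at its saddle points: 31 steps of the kind a 1,3-dipolar cycloaddition of a nitrile ylide to an imine: -57.1 kcal/mol, 26%; this step's own class, 180 steps: -21.1 kcal/mol, 29%; 330 steps of the kind a four-electron ring opening of a 1-azetine: -6.0 kcal/mol, 47%. In this step's class the bonds have come within 14 points of the class's median in eight of ten or more of the steps: so much to allow for on a next step of the class; less far the more downhill that next step is.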